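Which bonds have to be made and which broken, and between which labelled atoms, can be read from the reaction as drawn: `Fc1ccc(-[c:4]2[n:8][n:1][n:5](-c3ccccc3)[n:3]2)cc1>>Fc1ccc([C:4]#[N+:3][N-:5]c2ccccc2)cc1.[N:8]#[N:1]`.

The step drawn here, read from left to right, is a loss of dinitrogen from a 2,5-disubstituted tetrazole to a nitrile imine.

What is the reactant? It is `Fc1ccc(-[c:4]2[n:8][n:1][n:5](-c3ccccc3)[n:3]2)cc1`, whose central ring has five atoms, one carbon and four nitrogens. Going round this ring, the atoms run C4, N8, N1, N5, N3, and N3 is bonded back to C4.

What sits on the ring? C4 carries a phenyl ring with a fluorine at its para position. N5 carries a plain phenyl ring. N8, N1 and N3 carry no substituent.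

Which bonds break? C4-N8 breaks, and N5-N1 breaks. These are two of the five ring bonds, and they stand on either side of the pair N8 and N1, so that pair is cut out of the ring as one unit. No bond forms between atoms that are apart in the reactant.

Which bonds that already exist change? C4-N3 and N1-N8 are both ring bonds in the reactant, and each is drawn as a triple bond on the right-hand side.

What is new on that side? The five-membered ring is gone, and two molecules stand in its place. N8 and N1 make up `N#N`. The other molecule is the open chain `Fc1ccc([C:4]#[N+:3][N-:5]c2ccccc2)cc1`, with a new triple bond at C4-N3. C4 now bears the fluorinated phenyl ring and N3 alone. N3 bears a formal positive charge, and N5, still carrying its phenyl ring, bears a formal negative charge.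

In this class one molecule passes through the saddle point; level, geometries and harmonic frequencies: B3LYP-D3(BJ)/def2-SVP, gas phase; both barriers count from the reactant at its lowest located minimum.

Vibrations keep half a quantum each even at absolute zero: the zero-point energy; its change on the way to the saddle point goes into the barrier.

In electronic energy 39.2 kcal/mol, with zero-point energy 35.5 kcal/mol: this reaction's correction comes to -3.7 kcal/mol.

197 reactions of the class are counted: their median correction is -3.7 kcal/mol, and four of five run from -3.9 kcal/mol to -3.6 kcal/mol.

A margin of 0.2 kcal/mol around the electronic barrier less 3.7 kcal/mol took in at least four in five of these reactions: keep it for a further reaction.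

Here: 39.2 kcal/mol less 3.7 kcal/mol leaves 35.5 kcal/mol, against 35.5 kcal/mol computed: 0.0 kcal/mol apart, inside the margin.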